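How high is the barrier when this ring with its two neighbouring carbonyl groups comes apart, and does that height stay the same from one surrounding to the next?

Start with the drawing, where the groups around the reacting atoms can be read off: `Fc1c(F)c(F)c(-c2ccc([C:2]3=[CH:3][C:8](=[O:4])[C:10](=[O:5])[O:6]3)cc2)c(F)c1F>>Fc1c(F)c(F)c(-c2ccc([C:2]([CH:3]=[C:8]=[O:4])=[O:6])cc2)c(F)c1F.[C-:10]#[O+:5]`. The reactant is a ring of five atoms: C2, C3, C8, C10 and O6. C2 carries the aryl group, a benzene ring with a pentafluorophenyl group at its para position, and C2 is also bonded to the ring oxygen O6. Next to it, C3 bears the one hydrogen of the ring and is joined to C2 by the ring's one carbon-carbon double bond. C8 holds the ketone oxygen O4. C10 holds the carbonyl oxygen O5 and is bonded to O6 as well, which makes C10 the carbonyl carbon of a cyclic ester, directly attached to C8.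

Now look across the arrow. C10 and O5 stand alone on the right as carbon monoxide. For that fragment to leave, C10 has to part from both its ring neighbours: O6-C10 breaks and C10-C8 breaks, and the ring is open. The larger fragment keeps the aryl group on C2, and its chain reads O6, C2, C3, C8, O4. O6-C2 rises to a double bond, and O6 is a carbonyl oxygen on C2. C3-C2 drops to a single bond. C8-C3 rises to a double bond, which gives a ketene at C3 and C8, with O4 doubly bonded to C8 as in the ring. One molecule goes in, two come out, and the hydrogen stays on C3. All of this is one reaction step, with one saddle point between the ring and the two products.

No structure was relaxed in a solvent: each number there rests on single points at the gas-phase geometries and is set against the gas phase; energies are electronic, at B3LYP-D3(BJ)/def2-SVP, the barrier counted from the minimum at the reactant end of the path; 0.5 kcal/mol or less counts as about the same. For this ring opening the calculation finds a barrier of 28.2 kcal/mol in the gas phase. The conductor-like model raises the barrier by 3.5 kcal/mol in acetonitrile and raises it by 1.9 kcal/mol in toluene. SMD raises the barrier by 4.8 kcal/mol in acetonitrile and raises it by 3.0 kcal/mol in toluene. The two continuum models part most for acetonitrile: SMD gives a barrier 1.3 kcal/mol higher than the conductor-like model. Charges are IAO charges. The labelled atoms are the ring atoms C2, C3, C8, C10 and O6 with the carbonyl oxygens O4 and O5; at them O6-C10 and C10-C8 break, O6-C2 and C8-C3 rise to double bonds, C3-C2 drops to a single bond, C10-O5 rises to the triple bond of carbon monoxide, and O4-C8 is drawn double on both sides. Signs aside, the labelled atoms bear about as much charge at the transition state as at the reactant end of the path. Take 100 steps computed alike whose labelled atoms bear about as much charge, signs aside, at the transition state: acetonitrile in the conductor-like model lowers the barrier in 46 of them, leaves it about the same in 36 and raises it in 18; this step is among the 18 with the higher barrier; in SMD acetonitrile raises this step's barrier.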